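What happens, bond by bond, in the step `CCC(=O)/[C:7](C)=[S+:5]/[O-:4].CC(=O)[C:2]#[CH:6]>>CCC(=O)[C@:7]1(C)[S:5][O:4][C:2](C(C)=O)=[CH:6]1`, and how high is its barrier?

C7-C6 and O4-C2 have to form. No bond breaks in the drawing. C7-S5 drops to a single bond and C6-C2 drops to a double bond. As drawn, from left to right, this step is a 1,3-dipolar cycloaddition of a sulfine (a thiocarbonyl oxide) to an alkyne. This sulfine has two forms, and this step starts from the one with the larger group on carbon across from the oxygen; its barrier and reaction energy count from that form alone. Partner A is `CCC(=O)/[C:7](C)=[S+:5]/[O-:4]`, which bears O4, S5 and C7, and partner B is `[CH:6]#[C:2]C(C)=O`, which bears C2 and C6. C7 carries a methyl group and an ethyl ketone group, C2 carries an acetyl group, and C6 carries a hydrogen. The new ring holds five atoms: C7, S5, O4, C2 and C6.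

How long are the two forming bonds at the transition state? The optimised structure has lengths of 2.08 Å for C7-C6 and 2.28 Å for O4-C2 at the transition state. The finished ring has a C7-C6 distance of 1.51 Å at the product end of the path and an O4-C2 distance of 1.36 Å. Bond orders are Wiberg bond orders in the IAO basis and charges are IAO charges, at B3LYP-D3(BJ)/def2-SVP. Which of the two new bonds has come further at the transition state? The calculation finds a C7-C6 bond order of 0.41 at the transition state and an O4-C2 bond order of 0.25. C7-C6 stands at 41% of its change in bond order, and O4-C2 stands at 23% of its change in bond order. Along the path O4-C2 lags behind C7-C6, and along the path the bonds change in one stage. The bonds already present among the reacting atoms show a C7-S5 bond order of 1.22 at the transition state, a C6-C2 bond order of 2.41 and an S5-O4 bond order of 1.19. Where does the transition state lie between the two ends? On average the two forming bonds stand at 32% of their change in bond order, and this is an early transition state.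

For the energies, unless the sentence names something else, read every energy as electronic energy at ωB97M-V/def2-TZVP on geometries from B3LYP-D3(BJ)/def2-SVP in the gas phase and every barrier as measured from the separated molecules. Which pairing of frontier orbitals lies closer in energy? The gap from the HOMO of partner B to the LUMO of partner A at B3LYP-D3(BJ)/def2-SVP, 4.3 eV, is smaller than the gap from the HOMO of partner A to the LUMO of partner B at B3LYP-D3(BJ)/def2-SVP, 5.5 eV. What does it cost to bend each partner into shape? The electronic distortion energy of partner B at B3LYP-D3(BJ)/def2-SVP in the gas phase, 9.2 kcal/mol, is smaller than that of partner A, 17.6 kcal/mol. Once bent, the partners meet with an electronic interaction energy of -16.2 kcal/mol between the two distorted partners at the transition state at B3LYP-D3(BJ)/def2-SVP in the gas phase.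

How high is the climb to the transition state? The calculation gives a barrier of 20.7 kcal/mol at ωB97M-V/def2-TZVP//B3LYP-D3(BJ)/def2-SVP in the gas phase, in electronic energy, above the separated molecules. Where does the step end? It ends with a -53.7 kcal/mol reaction energy at ωB97M-V/def2-TZVP//B3LYP-D3(BJ)/def2-SVP in the gas phase, in electronic energy, between the separate, relaxed molecules of the two sides.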